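Which bonds have to be made and broken in `C[c:4]1[n:8][n:7][n:3](-c2cc(F)cc(F)c2)[n:6]1>>C[C:4]#[N+:6][N-:3]c1cc(F)cc(F)c1.[N:8]#[N:7]`, and what stands on each side?

C4-N8 and N3-N7 are the two bonds that break, and no pair of atoms that is apart on the left is bonded on the right. The step drawn here, read from left to right, is a loss of dinitrogen from a 2-substituted tetrazole to a nitrile imine. On the left stands one molecule, `C[c:4]1[n:8][n:7][n:3](-c2cc(F)cc(F)c2)[n:6]1`, a five-membered ring of C4, N8, N7, N3 and N6 in that sequence, with N6 bonded back to C4. C4, the one carbon of that ring, carries a methyl group. N3 carries a phenyl ring with two fluorine atoms, each meta to the carbon bonded to N3. On the right stand two molecules. One is the open chain `C[C:4]#[N+:6][N-:3]c1cc(F)cc(F)c1`, in which C4 is triple-bonded to N6 and N6 is singly bonded to N3. That chain carries two formal charges, plus on N6 and minus on N3. The other is dinitrogen, `[N:8]#[N:7]`, made of N7 and N8 joined by a triple bond. N7 and N8 share no bond with the chain.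

One set of geometries, optimised at B3LYP-D3(BJ)/def2-SVP, serves both levels; a reaction energy is the difference between the separate, relaxed molecules of the two sides; all energies are electronic energies in the gas phase. At B3LYP/def2-SVP this step's reaction energy is 15.7 kcal/mol; at B3LYP-D3(BJ)/def2-SVP it is 19.5 kcal/mol; that is a shift of +3.8 kcal/mol. In this class, with 274 steps counted, the median shift is +3.6 kcal/mol and eight of ten fall between +2.9 kcal/mol and +4.3 kcal/mol; among those counted, this step lies inside that span. For a further step in this class, the class's rule gives that step's reaction energy at B3LYP-D3(BJ)/def2-SVP as the one at B3LYP/def2-SVP plus 3.6 kcal/mol, with a margin of 0.7 kcal/mol (how far that span reaches from its median); the margin is on the shift between the two levels alone, not on how accurate either level is. For this step the rule yields 15.7 kcal/mol plus 3.6 kcal/mol, that is 19.3 kcal/mol, where B3LYP-D3(BJ)/def2-SVP gives 19.5 kcal/mol, 0.2 kcal/mol away, inside the margin.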